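`C[C:8]#[N+:2][S-:1].C[C:7](C)=[CH:6]C=O>>C[C:8]1=[N:2][S:1][C:7](C)(C)[C@H:6]1C=O`

`C[C:8]#[N+:2][S-:1].C[C:7](C)=[CH:6]c1ccco1>>C[C:8]1=[N:2][S:1][C:7](C)(C)[C@H:6]1c1ccco1`

The two reactions drawn here belong to one class: read from left to right, each is a 1,3-dipolar cycloaddition of a nitrile sulfide to an alkene.

The nitrile sulfide is the same in both reactions: a methyl group sits on C8, C8 is triple-bonded to N2, and N2 is bonded to S1, with the positive charge drawn on N2 and the negative charge on S1. Part of the alkene stays the same as well: C7 carries two methyl groups and is double-bonded to C6, and C6 carries one hydrogen. In the formyl member and the 2-furyl member alike, two new bonds form, C8-C6 and S1-C7. In the same step, C6-C7 drops to a single bond, and the triple bond C8-N2 is drawn as a double bond in the product. Nothing is drawn as breaking outright. The one group that is changed sits directly on C6, a reacting atom. In the formyl member it is a formyl group, a carbon with one hydrogen and a double-bonded oxygen. In the 2-furyl member it is a five-membered furan ring, attached through the ring carbon next to the ring oxygen. Each product is a five-membered ring made of C8, N2, S1, C7 and C6, with the changed group still on C6, which is drawn with a defined configuration.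

Either member's barrier starts from the separated molecules; at 1.0 kcal/mol or less a gap counts as too close to call; one set of geometries, from the gas phase, serves both media; the kind of energy and the level stay the same throughout: electronic energy, at B3LYP-D3(BJ)/def2-SVP.

In the gas phase the barrier is 2.8 kcal/mol for the formyl member and 7.6 kcal/mol for the 2-furyl member; the formyl member's is the lower by 4.8 kcal/mol.

In a conductor-like polarizable continuum model of acetonitrile one finds a barrier of 7.4 kcal/mol for the formyl member and of 11.3 kcal/mol for the 2-furyl member, a gap of 3.9 kcal/mol with the formyl member as the lower.

Between the gas phase and the conductor-like model of acetonitrile the two barriers move by +4.6 kcal/mol (the formyl member) and +3.7 kcal/mol (the 2-furyl member); the 2-furyl member's barrier less the formyl member's makes a gap of +4.8 kcal/mol before the change and of +3.9 kcal/mol after, a move of 0.9 kcal/mol.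

Taking the counted pairs of the class together, 522 pairs of 364 reactions, 2.9 kcal/mol is the median size of a barrier's move and 0.6 kcal/mol that of a gap's; eight of ten gaps move by 1.2 kcal/mol or less; the order that is called in the gas phase, in 284 pairs, stands in the conductor-like model of acetonitrile in 235, is turned round in 1 and is too close to call in 48; the count takes in this pair too.

If a further pair of this class is in question, carry the gap over from the gas phase to the conductor-like model of acetonitrile unchanged and allow 1.2 kcal/mol, which covers eight cases of ten; a single barrier is another matter: its median move, 2.9 kcal/mol, is at least twice the gap's, 0.6 kcal/mol; these numbers are on the change of medium alone, not on how true the continuum model is.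

For this pair the gap's move is 0.9 kcal/mol: within the 1.2 kcal/mol that covers eight cases of ten; the order of the two holds, with the formyl member the lower in the gas phase as in the conductor-like model of acetonitrile.

How often such an estimate holds was counted on some computed cases of the class; for further cases it may hold less often.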